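`O=[N+]([O-])/[CH:3]=[CH:8]/[CH:5]=[CH2:7].C1CC1[CH:1]=[O:9]`

The nitro group stands directly on C3, one end of the open-chain diene `O=[N+]([O-])/[CH:3]=[CH:8]/[CH:5]=[CH2:7]`. The other end of that chain, C7, is a methylene end and carries no group besides its two hydrogens. Between these ends lie C8 and C5, each with one hydrogen, and the four carbons run C3, C8, C5, C7 with double, single and double bonds as drawn. The nitrogen of the nitro group carries a formal positive charge and one of its oxygens a formal negative charge, and the molecule as a whole is neutral. The partner is cyclopropanecarbaldehyde, `C1CC1[CH:1]=[O:9]`. Its carbonyl carbon C1 carries one hydrogen and a cyclopropyl group, a three-membered carbon ring joined to C1 by a single bond. Its carbonyl oxygen O9 carries no group. Each molecule therefore has one substituent directly on a reacting atom: the nitro group on C3 and the cyclopropyl group on C1.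

The new bond C7-C1 forms between the methylene end and the carbonyl carbon, and the new bond C3-O9 forms between the nitro-bearing carbon and the carbonyl oxygen. In the same step, C5-C8 rises to a double bond, C7-C5 drops to a single bond, C8-C3 drops to a single bond and C1-O9 drops to a single bond. The reacting atoms form a ring of six atoms at the transition state, and the approach is exo.

The product is `O=[N+]([O-])[C@@H:3]1[CH:8]=[CH:5][CH2:7][C@@H:1](C2CC2)[O:9]1`, a six-membered ring of five carbons and one oxygen, running O9, C3, C8, C5, C7, C1. The nitro group stays on C3, now a ring carbon bonded to O9 and C8. The cyclopropyl group stays on C1, now a ring carbon bonded to O9 and C7, and its three-membered ring is intact as drawn. O9 thus stands between the two substituted carbons, and C7 is a ring methylene.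

A card of this reaction's class is counted over 36 reactions that we have computed ourselves, each with a path that joins its two ends; each is, as drawn, a hetero-Diels-Alder reaction of a diene with a heterodienophile; all of them are computed here along the path that takes the exo approach, and pair butadiene or a 1-substituted open-chain diene with an aliphatic aldehyde. A barrier counts from the separated molecules; all energies are electronic, at ωB97M-V/def2-TZVP//B3LYP-D3(BJ)/def2-SVP in the gas phase. The card's barriers have a median of 27.4 kcal/mol; eight of ten lie between 21.1 kcal/mol and 30.8 kcal/mol. Tried on its own members, each left out in turn, the median of the others misses the calculated barrier by 2.8 kcal/mol on the mean; 50% of these estimates lie within two kcal/mol. The card's estimate for this reaction, made without it, comes to 27.4 kcal/mol. The barrier from the calculation itself is 32.0 kcal/mol. Among the card's barriers this one lies over the upper end of the span that holds eight of ten. At 4.6 kcal/mol too low, the estimate's miss is larger than the card's mean error of 2.8 kcal/mol. At the saddle point, C7-C1 measures 2.00 Å to 2.19 Å in eight of ten of the card's reactions, 2.08 Å by the card's estimate and 2.05 Å in the calculation; C3-O9 measures 1.87 Å to 2.05 Å in eight of ten of the card's reactions, 1.99 Å by the card's estimate and 1.95 Å in the calculation. By how far its bonds have changed, this is a central transition state.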